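`COC(=O)[N-:4]/[N+:9](C)=[N:1]/C.FC(F)(F)[C:2]#[CH:6]`

Two bonds have to be made: N1-C6 and N4-C2. Nothing has to be broken outright. N1-N9 drops to a single bond, and C6-C2 drops from a triple to a double bond. Here is the step as drawn: `COC(=O)[N-:4]/[N+:9](C)=[N:1]/C.FC(F)(F)[C:2]#[CH:6]>>COC(=O)[N:4]1[N:9](C)[N:1](C)[CH:6]=[C:2]1C(F)(F)F`.

As drawn, from left to right, this step is a 1,3-dipolar cycloaddition of an azimine to an alkyne.

Read the left-hand side atom by atom. The azimine is a chain of three nitrogens. N4 at one end carries the ester group and the formal negative charge. N9 in the middle carries a methyl group and the formal positive charge. N1 at the other end carries a methyl group and is double-bonded to N9. The alkyne `[CH:6]#[C:2]C(F)(F)F` has a trifluoromethyl group on C2 and a hydrogen on C6.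

The new bonds join N1 to C6 and N4 to C2, so the nitrogen with the ester group ends up next to the carbon with the trifluoromethyl group. The drawn product `COC(=O)[N:4]1[C:2](C(F)(F)F)=[CH:6][N:1](C)[N:9]1C` has a five-membered ring of N4, N9, N1, C6 and C2, with the three nitrogens in a row and a double bond between the two carbons. The formal charges of the left-hand side are gone on the right. The ester group, both methyl groups, the trifluoromethyl group and the hydrogen on C6 are drawn unchanged on both sides, so all the bond work happens among those five ring atoms.

Reading this as a synthetic chemist, I have a short list of questions. How high is the climb from the complex of the two partners, and where on the path does the top lie? Do the bond changes run in one stage or in more? Where along the path does each new bond reach the midpoint of its change? And how much energy lies between the two ends of the path?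

The ground rules come next. The level is B3LYP-D3(BJ)/def2-SVP in the gas phase and the energies are given in electronic energy, unless something else is named; a barrier is counted from the complex of the two partners. The bond orders are of Wiberg's kind, in the IAO basis.

Start with the top of the climb. The reacting atoms there form a ring of five atoms, and what I want to see is the distance and the bond order of each of the two new bonds. The transition state comes at 45% of the stretch of the path in which the bonds change. At 45% of the stretch of the path in which the bonds change the electronic energy at B3LYP-D3(BJ)/def2-SVP in the gas phase is 11.8 kcal/mol above the complex of the two partners, with N1-C6 at 2.07 Å (bond order 0.37), N4-C2 at 2.23 Å (0.27).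

For the height of the climb, the calculation has a barrier in electronic energy above the complex of the two partners at B3LYP-D3(BJ)/def2-SVP in the gas phase that comes to 11.8 kcal/mol, and right beside it stands a barrier in electronic energy above the complex of the two partners at ωB97M-V/def2-TZVP//B3LYP-D3(BJ)/def2-SVP in the gas phase that comes to 15.1 kcal/mol.

How far have the bond changes come at the top? Judged by how far the bond changes have come, the transition state is early.

In how many stages do they run? Along the path the bonds change in one stage.

And where on the path does each new bond reach its midpoint? N1-C6 is half changed at 56% of the stretch of the path in which the bonds change, and N4-C2 is half changed at 67% of that stretch.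

Now go to the far side of the top and look at the same two new bonds once more, with the same five ring atoms in view.

At 97% of the stretch of the path in which the bonds change the electronic energy at B3LYP-D3(BJ)/def2-SVP in the gas phase is 29.2 kcal/mol below the complex of the two partners, with N1-C6 at 1.43 Å (bond order 1.12), N4-C2 at 1.67 Å (0.87). The point at 97% of that stretch is not the path's end: its energy stands 31.6 kcal/mol above the minimum at the product end of the path. The calculation gives a -60.8 kcal/mol reaction energy in electronic energy between the minima at the two ends of the path at B3LYP-D3(BJ)/def2-SVP in the gas phase.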